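`CC(C)[C:1]#[N+:5][O-:2].CO/[CH:3]=[CH:9]/C>>CO[C@@H:3]1[O:2][N:5]=[C:1](C(C)C)[C@H:9]1C`

`CC(C)[C:1]#[N+:5][O-:2].C/[CH:9]=[CH:3]/C>>CC(C)[C:1]1=[N:5][O:2][C@H:3](C)[C@H:9]1C`

As drawn, from left to right, either reaction is a 1,3-dipolar cycloaddition of a nitrile oxide to an alkene.

The two drawings differ at one place: C3 carries a methoxy group in the methoxy member and a methyl group in the methyl member. That group sits directly on C3, an atom that gains a bond, and in the methoxy member it is attached through its oxygen. The nitrile oxide is the same in both: an isopropyl group on C1, C1 triple-bonded to N5, and N5 bonded to O2, with a positive formal charge on N5 and a negative one on O2. Each alkene partner has a trans double bond between C9 and C3, and C9 carries a methyl group in both. The methoxy member's alkene is an enol ether; the methyl member's is a hydrocarbon. In both reactions two bonds form, C1-C9 and O2-C3, and no bond breaks as drawn. C9-C3 drops to a single bond, and C1-N5, drawn triple in the nitrile oxide, is drawn double in the product. Each product is an uncharged isoxazoline, a ring of five atoms: O2, N5, C1, C9 and C3. Its isopropyl group stays on C1, and C3 and C9 are drawn as defined stereocentres.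

The numbers compared are electronic energies at B3LYP-D3(BJ)/def2-SVP; both media use one set of geometries, optimised in the gas phase; gaps of 1.0 kcal/mol or less are left uncalled; the two barriers have the same kind of zero: the separated molecules.

The methoxy member's barrier stands at 8.0 kcal/mol and the methyl member's at 10.0 kcal/mol in the gas phase: the methoxy member has the lower barrier, by 2.0 kcal/mol.

For the methoxy member the barrier in a conductor-like polarizable continuum model of toluene is 8.9 kcal/mol, for the methyl member it is 10.7 kcal/mol, a gap of 1.8 kcal/mol with the methoxy member as the lower.

The change from the gas phase to the conductor-like model of toluene moves the methoxy member's barrier by +0.9 kcal/mol and the methyl member's by +0.7 kcal/mol; the gap, the methyl member's barrier less the methoxy member's, goes from +2.0 kcal/mol to +1.8 kcal/mol: a move of 0.2 kcal/mol.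

Taking the counted pairs of the class together, 781 pairs of 884 reactions, a gap moves by 0.2 kcal/mol in the median where a barrier moves by 0.9 kcal/mol (sizes alone), and by 0.4 kcal/mol or less in eight pairs of ten; the order that is called in the gas phase, in 445 pairs, stands in the conductor-like model of toluene in 420, is turned round in none and is too close to call in 25; this pair is among those counted.

With a further pair of the class in view, the estimate of the gap in the conductor-like model of toluene is the gap in the gas phase, to within 0.4 kcal/mol in eight cases of ten; the barriers themselves move at least twice as far: 0.9 kcal/mol in the median against 0.2 kcal/mol; these numbers are on the change of medium alone, not on how true the continuum model is.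

Worked on this pair: a move of 0.2 kcal/mol, within the allowance of 0.4 kcal/mol; and the order stands: the lower barrier is the methoxy member's in the gas phase and in the conductor-like model of toluene.

How often such an estimate holds was counted on some computed cases of the class; for further cases it may hold less often.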